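The forecaster had the two structures and the list of changing bonds. It had the level and the medium. It had no number from the calculation. I start where it started, with the drawing.

Here is the step: `C[O:4][C:7](C)(C)[CH:5](N)[CH3:6]>>C[O:4][CH:5](N)[C:7](C)(C)[CH3:6]`.

I read the left side. C7 carries O4, and O4 bears a methyl group. C7 also carries two further methyl groups. C5 carries the amino group and the methyl carbon C6. C5 and C7 are bonded to each other.

I read the right side. C5 now carries O4 and the amino group. C7 now carries C6 and its two other methyl groups, three methyls in all. C5 and C7 are still bonded.

Four bonds change. C7-C6 forms. C5-O4 forms. C5-C6 breaks. C7-O4 breaks. So the methyl group and the methoxy group trade places across one carbon-carbon link. At the transition state the reacting atoms form a ring of four atoms.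

Now the forecaster's line of thought. The forecaster reasoned that this would be a concerted double shift of the dyotropic kind. It reasoned that both groups would pass over the same pair of carbons at once. It thought each group would bridge C5 and C7 in the transition state. The forecaster judged that such a bridge would be three-centred and poor in electrons. It concluded that this should be the main cost of the exchange.

The forecaster expected some help from the substituents. The amino group on C5 should ease the departure of the methyl. The lone pairs on O4 should make it a good bridging group. The two methyl groups on C7 should ease the departure of the oxygen.

The forecaster thought amino and methoxy on one carbon should make the step mildly downhill. That should be too little to pull the transition state away from the middle of the path. The forecaster expected a central transition state. The forecaster pictured C6 near both carbons and a little closer to C7. It thought both contacts would be stretched beyond a normal single bond. It concluded with one figure for the barrier and one length for each contact.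

Now I open the calculation. The level is B3LYP-D3(BJ)/def2-SVP in the gas phase and the energies are given in electronic energy, unless something else is named; a barrier is counted from the minimum at the reactant end of the path.

How high is the climb? The calculation gives a barrier of 85.1 kcal/mol in electronic energy above the minimum at the reactant end of the path at B3LYP-D3(BJ)/def2-SVP in the gas phase. The blind forecast of 55.0 kcal/mol for the barrier in electronic energy above the minimum at the reactant end of the path at B3LYP-D3(BJ)/def2-SVP in the gas phase came out 30.1 kcal/mol too low.

I stay at the saddle point for a moment. It has a single imaginary frequency of 755i cm-1. Of the stretching of the four forming and breaking bonds in the imaginary mode, C7-C6 makes up 33%. Of the stretching of the four forming and breaking bonds in the imaginary mode, C7-O4 makes up 30%. Of the stretching of the four forming and breaking bonds in the imaginary mode, C5-C6 makes up 24%. Of the stretching of the four forming and breaking bonds in the imaginary mode, C5-O4 makes up 13%.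

I look at the whole step next. It comes with a reaction energy in electronic energy between the minima at the two ends of the path at B3LYP-D3(BJ)/def2-SVP in the gas phase that comes to -3.5 kcal/mol. The path runs in one stage.

Now the geometry. I begin with the bond that the methyl group leaves. The optimised structures have C5-C6 measuring 1.53 Å at the reactant end of the path and C5-C6 measuring 2.15 Å at the transition state. The forecast of 2.12 Å for C5-C6 came out 0.03 Å too short, which counts as a hit.

I turn to the bond that the methyl group makes. Here I take C7-C6 measuring 1.54 Å at the product end of the path and then C7-C6 measuring 2.15 Å at the transition state. The forecast of 2.05 Å for C7-C6 came out 0.10 Å too short, which counts as a hit.

The oxygen is on the move as well. Its old bond shows C7-O4 measuring 1.45 Å at the reactant end of the path and then C7-O4 measuring 2.17 Å at the transition state. Its new bond shows C5-O4 measuring 1.44 Å at the product end of the path and then C5-O4 measuring 2.34 Å at the transition state.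

Lengths are one measure. I want the electrons too. Bond orders are Wiberg bond orders in the IAO basis and charges are IAO charges.

I compare each atom with itself. For the oxygen I set O4 with a charge of -0.41 e at the reactant end of the path beside O4 with a charge of -0.68 e at the transition state. For the methyl carbon I set C6 with a charge of -0.39 e at the reactant end of the path beside C6 with a charge of -0.49 e at the transition state.

Now the bonds themselves. The two forming bonds show a C7-C6 bond order of 0.37 and a C5-O4 bond order of 0.10. The two breaking bonds show a C5-C6 bond order of 0.34 and a C7-O4 bond order of 0.22.

How far has each one come? C7-C6 has made 37% of its change in bond order. C5-O4 has made 9% of its change in bond order. C5-C6 has made 67% of its change in bond order. C7-O4 has made 78% of its change in bond order. On average the four forming and breaking bonds stand at 47% of their change in bond order.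

One question remains: where on the path does the saddle point sit? The blind forecast that the transition state would be central holds: the transition state is central.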